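The 3-chlorophenyl member: `C[N:1]([CH2:9][CH:2]=[CH2:4])[C:6](c1cccc(Cl)c1)=[CH2:5]>>C/[N:1]=[C:6](/c1cccc(Cl)c1)[CH2:5][CH2:4][CH:2]=[CH2:9]`. The 2-pyridyl member: `C[N:1]([CH2:9][CH:2]=[CH2:4])[C:6](c1ccccn1)=[CH2:5]>>C/[N:1]=[C:6](/c1ccccn1)[CH2:5][CH2:4][CH:2]=[CH2:9]`. The pair shown is made of two reactions of a single class: from left to right as drawn, a Claisen-type [3,3]-sigmatropic rearrangement of an allyl vinyl or allyl aryl ether, sulfide or amine each time.

Same in both members: the reacting atoms and their labels. On the left-hand side stands a tertiary amine. N1 carries a methyl group, an allyl chain running from C9 through C2 to the terminal C4, and the vinyl carbon C6, whose methylene end is C5. On the right-hand side stands an imine of N1 and C6, and C6 now carries a butenyl chain running from C5 through C4 and C2 to the terminal C9. C5-C4 forms, joining the two methylene ends. N1-C9 breaks. C6-N1 rises to a double bond, and so does C9-C2. C5-C6 drops to a single bond, and so does C2-C4. The one group changed is the aromatic ring, bonded directly to C6 on both sides, and C6 is an atom whose bonds change. In the 3-chlorophenyl member, the chlorine is further off, on the ring, two ring bonds from the carbon attached to C6. In the 2-pyridyl member, the ring nitrogen stands next to that attached carbon.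

In the solvent model no structure is relaxed again: reactants and products stand as optimised in the gas phase; both reaction energies are defined alike: the difference between the reactant and the product, each at its lowest located minimum, with the left-hand side subtracted; lower means more negative or less positive, and a lower member is named only where the two differ by more than 1.0 kcal/mol; neither the kind of energy nor the level changes: each number is an electronic reaction energy at B3LYP-D3(BJ)/def2-SVP. In the gas phase the 3-chlorophenyl member shows a reaction energy of -5.8 kcal/mol, the 2-pyridyl member one of -9.7 kcal/mol; the two differ by 3.9 kcal/mol, with the 2-pyridyl member the lower. The reaction energies in a conductor-like polarizable continuum model of acetonitrile are -6.9 kcal/mol (the 3-chlorophenyl member) and -9.0 kcal/mol (the 2-pyridyl member): the 2-pyridyl member is lower in reaction energy by 2.1 kcal/mol. The difference, the 2-pyridyl member's reaction energy less the 3-chlorophenyl member's, is what a formal exchange would cost or give: the 2-pyridyl member's reaction forwards together with the 3-chlorophenyl member's backwards. On going from the gas phase to the conductor-like model of acetonitrile the reaction energy of the 3-chlorophenyl member shifts by -1.1 kcal/mol, the one of the 2-pyridyl member by +0.7 kcal/mol; with its sign, the difference is -3.9 kcal/mol before and -2.1 kcal/mol after the change, 1.8 kcal/mol apart. Within the class (1,477 counted pairs from 1,515 reactions), one reaction energy shifts by 1.1 kcal/mol and a pair's difference by 0.5 kcal/mol (median sizes); in eight pairs out of ten the difference changes by 1.1 kcal/mol at most; of 1,083 pairs with a lower member in the gas phase, that member is still the lower in the conductor-like model of acetonitrile in 952, the other one in none, and the call is too close in 131; that count includes this pair. Given a further pair from this class, carry the difference in the gas phase over unchanged; eight times out of ten the difference in the conductor-like model of acetonitrile lies within 1.1 kcal/mol of that; the lower member stays the lower in 952 of 1,083 pairs that can be ranked; the 0.5 kcal/mol of a difference compares with 1.1 kcal/mol for a reaction energy on its own: at least double; agreement between the two settings is counted; the accuracy of the continuum model is a separate matter. The rule, applied to this pair, misses by 1.8 kcal/mol, outside the 1.1 kcal/mol allowed; and the 2-pyridyl member keeps the lower reaction energy from the gas phase to the conductor-like model of acetonitrile.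

How often such an estimate holds was counted on some computed cases of the class; for further cases it may hold less often.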